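Take the reaction as drawn, `C[N+:5](=[CH2:2])[N-:8]C(=O)C(F)(F)F.C/[CH:1]=[CH:6]\[N+](=O)[O-]>>C[N:5]1[CH2:2][C@@H:1](C)[C@@H:6]([N+](=O)[O-])[N:8]1C(=O)C(F)(F)F`, and look at what sits on the reacting atoms. On the left, N5 carries a methyl group and a formal positive charge, and it stands between the methylene end C2 and N8, which has the formal negative charge. What hangs on N8? A carbonyl group that bears a trifluoromethyl group. In the alkene, C1 carries a methyl group and C6 a nitro group. Now follow the labels to the right-hand side. Two bonds form, C2-C1 and N8-C6, and a five-membered ring closes through N5. C2-N5 drops to a single bond, and C1-C6 drops to a single bond.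

The step drawn here, read from left to right, is a 1,3-dipolar cycloaddition of an azomethine imine to an alkene.

The saddle point and the minima on both sides were optimised at B3LYP-D3(BJ)/def2-SVP, and the saddle point has the endo shape. Every other level you meet today is a single point on those geometries. What is open, then? How high does the barrier stand at each level, and how far apart are the numbers?

For a start, here the level is B3LYP-D3(BJ)/def2-SVP in the gas phase, energies are told in electronic energy and a barrier is measured from the separated molecules, save where something else is named. The geometry's own level gives a barrier that comes to 4.7 kcal/mol above the separated molecules, in electronic energy at B3LYP-D3(BJ)/def2-SVP in the gas phase. Change only the basis set and you get a barrier that comes to 11.3 kcal/mol above the separated molecules, in electronic energy at B3LYP-D3(BJ)/def2-TZVP//B3LYP-D3(BJ)/def2-SVP in the gas phase. Another name on the original basis set brings a barrier that comes to 3.2 kcal/mol above the separated molecules, in electronic energy at PBE0-D3(BJ)/def2-SVP//B3LYP-D3(BJ)/def2-SVP in the gas phase. Two levels remain. One of them gives a barrier that comes to 12.9 kcal/mol above the separated molecules, in electronic energy at M06-2X/def2-TZVP//B3LYP-D3(BJ)/def2-SVP in the gas phase. The other gives a barrier that comes to 12.1 kcal/mol above the separated molecules, in electronic energy at ωB97M-V/def2-TZVP//B3LYP-D3(BJ)/def2-SVP in the gas phase.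

Now the reaction energies, with the levels in the same order. You start from a -45.2 kcal/mol reaction energy between the separate, relaxed molecules of the two sides, in electronic energy at B3LYP-D3(BJ)/def2-SVP in the gas phase. Next comes a -34.9 kcal/mol reaction energy between the separate, relaxed molecules of the two sides, in electronic energy at B3LYP-D3(BJ)/def2-TZVP//B3LYP-D3(BJ)/def2-SVP in the gas phase. The third entry is a -54.0 kcal/mol reaction energy between the separate, relaxed molecules of the two sides, in electronic energy at PBE0-D3(BJ)/def2-SVP//B3LYP-D3(BJ)/def2-SVP in the gas phase. After that you have a -43.9 kcal/mol reaction energy between the separate, relaxed molecules of the two sides, in electronic energy at M06-2X/def2-TZVP//B3LYP-D3(BJ)/def2-SVP in the gas phase. The last entry is a -46.9 kcal/mol reaction energy between the separate, relaxed molecules of the two sides, in electronic energy at ωB97M-V/def2-TZVP//B3LYP-D3(BJ)/def2-SVP in the gas phase.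

How far does each barrier stand from the one at the geometry's own level? Take the change of basis set to begin with: from B3LYP-D3(BJ)/def2-SVP to B3LYP-D3(BJ)/def2-TZVP//B3LYP-D3(BJ)/def2-SVP the barrier, counted from the separated molecules, rises by 6.6 kcal/mol; both barriers are in electronic energy in the gas phase. For the next level, from B3LYP-D3(BJ)/def2-SVP to PBE0-D3(BJ)/def2-SVP//B3LYP-D3(BJ)/def2-SVP the barrier, counted from the separated molecules, falls by 1.5 kcal/mol; both barriers are in electronic energy in the gas phase. For the third, from B3LYP-D3(BJ)/def2-SVP to M06-2X/def2-TZVP//B3LYP-D3(BJ)/def2-SVP the barrier, counted from the separated molecules, rises by 8.2 kcal/mol; both barriers are in electronic energy in the gas phase. And for the last, from B3LYP-D3(BJ)/def2-SVP to ωB97M-V/def2-TZVP//B3LYP-D3(BJ)/def2-SVP the barrier, counted from the separated molecules, rises by 7.4 kcal/mol; both barriers are in electronic energy in the gas phase.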